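A: Here is the drawing: `[CH2:6]([Br:8])CCC[N:2](CCN)[C@H]1c2ccccc2[C@@H](c2cc(c(cc2)Cl)Cl)CC1>>C1C[C@H](c2cc(c(Cl)cc2)Cl)c2c([C@@H]1[N+:2]1([CH2:6]CCC1)CCN)cccc2.[Br-:8]`. The forecaster reasoned at once that a neutral molecule would become a separated cation and anion in the gas phase. It argued that only the attraction within the ion pair would offset the cost of separating charge, so that cost should be the main source of the barrier.

B: What kind of step is this, in plain words?

A: What happens here is a displacement of bromide by an amine of the same chain, which closes a ring.

B: What would help it, on that reading?

A: The five-membered closure should be favourable. The forecaster expected the tether to bring the nitrogen lone pair close to C6. The forecaster judged bromide a good leaving group and C6 an open primary carbon.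

B: Anything against it?

A: The short chain should keep N2, C6 and the bromine from lying perfectly collinear, at some cost in orbital overlap.

B: And the pendant primary amine?

A: The forecaster reasoned that its hydrogens could point toward the departing bromide and stabilise the growing negative charge. It thought the reactant might keep stabilising contacts of its own, which would offset part of that gain. The forecaster concluded that the helps would bring the barrier below that of an untethered, unassisted case.

B: And the look of the transition state?

A: Since charge separation is so unfavourable in the gas phase, the transition state should be late. The bond C6-Br8 should be heavily stretched, and N2-C6 should be fairly short.

B: Now the calculation.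

A: Behind energies and structures stands the neural network potential OrbMol v2. The scale is gas-phase electronic energy, from the minimum on the reactant side.

B: How high is the step?

A: The calculation gives a barrier that comes to 29.7 kcal/mol. The blind forecast of 25.0 kcal/mol for the barrier turned out 4.7 kcal/mol too low. The path began from a single initial conformer.

B: And the energy of the products?

A: This ring closure comes with a reaction energy that comes to 3.4 kcal/mol between the minima at either end, where the products stay together as an ion pair.

B: What are the bond orders of the two changing bonds?

A: GFN2-xTB provided the bond orders, of Wiberg's kind. The saddle point shows C6-Br8 with a bond order of 0.55 in the transition state and N2-C6 with a bond order of 0.33. By these bond orders, the transition state lies earlier than the forecaster expected.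

B: What of the length of C6-Br8?

A: The optimised structures have C6-Br8 measuring 1.95 Å at the start of the path and C6-Br8 at 2.51 Å at the saddle. The forecast of 2.60 Å for C6-Br8 lay 0.09 Å too long.

B: And N2-C6?

A: Here the computed geometries show an N2-C6 length of 1.51 Å at the product end and N2-C6 at 2.04 Å at the saddle point. The guess of 2.02 Å for N2-C6 ended up 0.02 Å too short. The potential imitates ωB97M-V with def2-TZVPD. The uphill reaction energy belongs to the gas phase. A polar solvent stabilises the ammonium and bromide ions, and there such a ring closure runs downhill.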